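The drawn reaction is `c1(F)cc(-c2cn(nc2)C)ccc1CN1c2[c:8](cccc2)[C@@H:7](C)C1=O.c12C([N:2]([O:1])C(=O)c1cccc2)=O>>c1cc(c(F)cc1-c1cnn(C)c1)CN1c2[c:8](cccc2)[C:7](C)C1=O.c1cccc2C(=O)[N:2](C(=O)c12)[OH:1]`. The substrate holds a five-membered ring amide fused to a benzene ring, and its ring nitrogen bears a fluorinated benzyl group with a methylpyrazole on it. In that ring, C7 carries a methyl group and H7, and it is bonded to the aromatic carbon C8. The phthalimide oxyl has its radical oxygen O1 on N2. On the product side, the former H7 sits on O1 and C7 carries the unpaired electron. So the C7-H7 bond breaks and the H7-O1 bond forms. The drawing shows a hydrogen atom transfer to the phthalimide N-oxyl radical.

The forecaster had the drawings, the bonds that change, the method and the questions, and no number. The forecaster reasoned that the C7-H7 bond would be unusually weak. It reasoned that the radical on C7 would be tertiary and would spread into both the arene and the amide. It expected the electrophilic oxyl to make a polar match with a somewhat electron-rich arene. The forecaster reasoned that the new oxygen-hydrogen bond would be fairly strong, so the step should be clearly exothermic. It expected the exothermic step and the polar match to lower the barrier. The loss of the stretching zero-point energy should lower it further, but tightening the partners into a line should add to it. The forecaster pictured H7 near the centre between C7 and O1, with both bonds stretched alike. It expected the exothermic step to keep the C7-H7 stretch modest, while the H7-O1 bond should be short of formed.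

Now to the energies: numbers mean gas-phase free energy (298 K, 1 atm, low modes after Grimme), counted from the complex of both partners. The origin of the coordinates and energies is OrbMol v2, a neural network potential. The potential was trained to match ωB97M-V/def2-TZVPD. Each electronic energy carries a correction from a small network taught on similar steps at the potential's target DFT level.

The step has a barrier of 17.7 kcal/mol. The blind forecast of 9.0 kcal/mol for the barrier lay 8.7 kcal/mol too low. The start is one located arrangement of the partners, in one conformer, which need not be the lowest.

The heavy atoms beside the moving hydrogen deserve a look as well. In the substrate ring, the calculation shows a C7-C8 separation of 1.50 Å at the reactant end of the path, C7-C8 measuring 1.46 Å at the saddle and C7-C8 measuring 1.40 Å at the product end of the path. The oxyl partner shows an N2-O1 length of 1.25 Å in the path's first minimum, N2-O1 measuring 1.32 Å in the transition state and N2-O1 measuring 1.36 Å at the path's product end.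

Now the bond that breaks. The optimised structures have a C7-H7 separation of 1.09 Å at the reactant end of the path and C7-H7 measuring 1.31 Å at the saddle. The guess of 1.27 Å for C7-H7 lay 0.04 Å too short.

That leaves the bond that forms, with H7-O1 at 0.97 Å at the product end of the path and H7-O1 measuring 1.23 Å in the transition state. The guess of 1.27 Å for H7-O1 proved 0.04 Å too long. The correction enters the electronic energy only, and the thermal terms are the potential's own.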